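At the reactant end of the path no bond has started to change, and what lies there is the open-chain ether on the left of `C/[CH:3]=[CH:4]\[CH2:9][O:6]/[CH:7]=[CH:5]/C#N>>C[C@H:3]([CH:4]=[CH2:9])[C@@H:5](C#N)[CH:7]=[O:6]`. As drawn, from left to right, this step is a Claisen-type [3,3]-sigmatropic rearrangement of an allyl vinyl or allyl aryl ether, sulfide or amine.

Read along the chain from the methyl end, the reacting atoms are C3, C4, C9, O6, C7 and C5. C3 and C4 are the two carbons of one double bond. C3 carries a methyl group and one hydrogen, and C4 carries one hydrogen. C4 is bonded to C9, a methylene carbon, and C9 is bonded to the ether oxygen O6. On the other side of O6 stands C7, which carries one hydrogen and is double-bonded to C5. C5 carries one hydrogen and the cyano group. The two ends of this stretch, C3 and C5, are thus the atoms with a group other than hydrogen on them: methyl at one end, cyano at the other. C4, C9 and C7 carry hydrogens alone.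

Those two ends are the atoms that meet. C5-C3 forms, a new carbon-carbon bond between the carbon with the cyano group and the carbon with the methyl group. O6-C9 breaks, and the ether link is gone. Four bonds change their order. C7-O6 rises to a double bond. C9-C4 rises to a double bond. C5-C7 drops to a single bond. C4-C3 drops to a single bond. At the saddle point the reacting atoms form a ring of six atoms, in the shape of a chair.

The product `[CH2:9]=[CH:4][C@@H:3](C)[C@@H:5](C#N)[CH:7]=[O:6]` is again open-chain, now an aldehyde. C7 is the aldehyde carbon, O6 is its oxygen, and C7 is joined to C5. C5 carries the cyano group, a hydrogen, C7 and C3. C3 carries the methyl group, a hydrogen, C5 and C4. C4 and C9 make up a vinyl group, with C9 as its methylene end. C3 and C5 are each bonded to four different groups, and both are drawn with a defined configuration.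

What remains to be asked is where along the path the saddle point lies.

Energies are electronic, at B3LYP-D3(BJ)/def2-SVP in the gas phase, counted from the minimum at the reactant end of the path; how far a bond has come means the share made of its change in Wiberg bond order between the path's two ends. This step's barrier is 25.5 kcal/mol and its reaction energy -7.5 kcal/mol. The saddle point has C5-C3 at 2.47 Å (bond order 0.24) and O6-C9 at 2.04 Å (bond order 0.33). The 2,117 steps of its class, computed alike, have a median of 44% for how far the two forming and breaking bonds have come at the saddle point, and eight of ten lie between 37% and 54%; here it is 45% on the mean: this step lies inside that span. Up to a reaction energy of -16.3 kcal/mol, their median, these steps make up the more downhill half, with saddle points at a median of 41%; the other half at 46%: in this class the bonds have come less far at the saddle points of the more downhill steps; this step is of the less downhill half. Beside two other classes computed alike, from the most downhill on, each with its median reaction energy and the median of how far the bonds have come at its saddle points: 166 steps of the kind an intramolecular Diels-Alder reaction: -36.3 kcal/mol, 35%; this step's own class, 2,117 steps: -16.3 kcal/mol, 44%; 128 steps of the kind a loss of dihydrogen from a five-membered ring (a 1,4-elimination across the ring): +10.1 kcal/mol, 47%. A next step of this step's class has 10 points to allow for around the class's median: eight of ten or more of its steps keep within that; less far the more downhill that next step is.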